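`O=[C:2]1[CH:1]=[C:8](Cl)[C@@H:7]1Oc1ccccc1>>O=[C:2]=[CH:1]/[C:8](Cl)=[CH:7]/Oc1ccccc1`

`CCO[C@H:7]1[C:2](=O)[CH:1]=[C:8]1Cl>>CCO/[CH:7]=[C:8](\Cl)[CH:1]=[C:2]=O`

Each of the two reactions drawn here, read from left to right, is an electrocyclic ring opening of a cyclobutenone to a vinylketene.

What stays the same in the phenoxy member and the ethoxy member is the four-membered ring. It is a cyclobutenone built from the carbonyl carbon C2, the ring carbon C1 with its one hydrogen, C8 with a chlorine on it, and C7, the saturated ring carbon with one hydrogen and an oxygen-linked group. C1 and C8 share the ring double bond. The bond work is also the same in both. C2-C7 breaks and the ring opens, and no new bond forms between atoms that were apart. C2-C1 rises to a double bond, C8-C7 rises to a double bond, and C1-C8 drops to a single bond. The one group that changes sits directly on C7, an end of the breaking bond. In the phenoxy member it is a phenoxy group, with a benzene ring on the oxygen. In the ethoxy member it is an ethoxy group, with a two-carbon chain on the oxygen. Each product is an open-chain vinylketene: C2 is the central ketene carbon, and the carbon-carbon double bond at the far end carries the chlorine on C8 and the oxygen group on C7.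

Which barrier is the lower is said only for gaps over 1.0 kcal/mol; the geometries come from B3LYP-D3(BJ)/def2-SVP for both levels; either member's barrier starts from the reactant at its lowest located minimum; electronic energy and the gas phase apply to every barrier here.

For the phenoxy member the barrier at B3LYP-D3(BJ)/def2-SVP is 19.9 kcal/mol, for the ethoxy member it is 19.6 kcal/mol; at 0.3 kcal/mol apart the two are too close to call.

The phenoxy member's barrier stands at 24.3 kcal/mol and the ethoxy member's at 23.2 kcal/mol at ωB97M-V/def2-TZVP, a gap of 1.1 kcal/mol with the ethoxy member as the lower.

From B3LYP-D3(BJ)/def2-SVP to ωB97M-V/def2-TZVP the phenoxy member's barrier moves by +4.4 kcal/mol and the ethoxy member's by +3.6 kcal/mol; taken as the ethoxy member's barrier less the phenoxy member's, the gap is -0.3 kcal/mol at B3LYP-D3(BJ)/def2-SVP and -1.1 kcal/mol at ωB97M-V/def2-TZVP, a move of 0.8 kcal/mol.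

For the 350 pairs counted in this class, which 307 reactions make up, the same change of level moves a barrier by 3.1 kcal/mol in the median and a pair's gap by 0.5 kcal/mol, sizes without sign; eight of ten gaps move by 0.9 kcal/mol or less; the order that is called at B3LYP-D3(BJ)/def2-SVP, in 237 pairs, stands at ωB97M-V/def2-TZVP in 192, is turned round in none and is too close to call in 45; this pair is one of those counted.

If a further pair of this class is in question, what the gap is at B3LYP-D3(BJ)/def2-SVP serves as the estimate at ωB97M-V/def2-TZVP, and eight of ten stay within 0.9 kcal/mol of that; the barriers themselves move at least twice as far: 3.1 kcal/mol in the median against 0.5 kcal/mol; these numbers leave aside how near either level comes to the truth.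

With 0.8 kcal/mol, the move of this pair's gap lies within the allowance of 0.9 kcal/mol; at B3LYP-D3(BJ)/def2-SVP the two are too close to call; at ωB97M-V/def2-TZVP the ethoxy member has the lower barrier.

How often such an estimate holds was counted on some computed cases of the class; for further cases it may hold less often.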